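Both reactions start from the same kind of four-membered ring: one oxygen, three carbons, a carbonyl group in the ring and an exocyclic double bond. The cyanomethyl member shows its labels in the reaction `N#CC/C=[C:5]1/[CH2:4][C:9](=O)[O:2]1>>N#CCC=[C:5]=[O:2].O=[C:9]=[CH2:4]`. Reading along the ring, O2 is bonded to C5 and to C9, and C4 links C5 to C9. C4-C5 breaks and C9-O2 breaks, while C4-C9 rises to a double bond and O2-C5 rises to a double bond. The ring opens into two ketene molecules, and this set of four bonds is common to both reactions.

One thing differs. In the second reactant, `O=[C:9]1[CH2:4]/[C:5](=C/c2ccncc2)[O:2]1`, a 4-pyridyl ring stands where the cyanomethyl group stood. Either group sits on the exocyclic carbon, the atom next to C5. That carbon itself neither gains nor loses a bond as drawn. A careful reader wants three things settled before saying anything about this group. Does a change next to a reacting atom move the barrier at all? Does it alter how the two breaking bonds share the work at the saddle point? Does it alter where the step ends?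

The barrier needs a stated footing: the level is ωB97M-V/def2-TZVP//B3LYP-D3(BJ)/def2-SVP in the gas phase and the energies are given in electronic energy, unless something else is named; a barrier is counted from the reactant at its lowest located minimum. On that footing, going from the 4-pyridyl member to the cyanomethyl member raises the barrier in electronic energy above the reactant at its lowest located minimum at ωB97M-V/def2-TZVP//B3LYP-D3(BJ)/def2-SVP in the gas phase by 1.6 kcal/mol, from 44.9 kcal/mol to 46.5 kcal/mol.

Next, what has to be inspected is each saddle point. Charges are IAO charges and bond orders are Wiberg bond orders in the IAO basis, at B3LYP-D3(BJ)/def2-SVP. C5 carries the neighbour that was changed, so C4-C5 is the bond to ask about, then the remote C9-O2. How do the two compare within each member? At the transition state of the 4-pyridyl member, C9-O2 is further along than C4-C5. Likewise, C9-O2 is further along than C4-C5 at the transition state of the cyanomethyl member. And where along the path does each saddle point stand? The transition state is central in both members.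

What about the distances and the charges on the four ring atoms? The two members are about the same in the C4-C5 distance, the C9-O2 distance, the charge on C4, the charge on C9, the charge on O2 and the charge on C5, all at the transition state.

Where does each step end, once the two ketene molecules are apart? The reaction energy in electronic energy between the separate, relaxed molecules of the two sides at ωB97M-V/def2-TZVP//B3LYP-D3(BJ)/def2-SVP in the gas phase for the 4-pyridyl member, 27.3 kcal/mol, is lower than that for the cyanomethyl member, 29.7 kcal/mol.

One check remains for a sceptic: how far do the barrier figures hang on the method? The barrier in electronic energy above the reactant at its lowest located minimum at B3LYP-D3(BJ)/def2-SVP in the gas phase for the 4-pyridyl member, 43.5 kcal/mol, is lower than that for the cyanomethyl member, 46.0 kcal/mol.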